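Two bonds have to be made in `Clc1ccc([CH:4]=[N+:6]=[N-:3])cc1.FC(F)[C:5]#[CH:2]>>FC(F)[C:5]1=[CH:2][N:3]=[N:6][C@H:4]1c1ccc(Cl)cc1`: C4-C5 and N3-C2. Nothing drawn as a bond is cut outright. C4-N6 is drawn double on the left and drops to a single bond on the right. C5-C2 is drawn triple on the left and double on the right. N3-N6 is drawn double on both sides. C4 bears one hydrogen and the chlorinated benzene ring. C5 bears the difluoromethyl group, and C2 bears one hydrogen. On the left, N6 is bonded to both C4 and N3, and N3 is the terminal nitrogen. C4 and N3 are the two ends of the diazo unit, and C5 and C2 are the two alkyne carbons, so each end finds one carbon. Each new bond joins atoms that stand in two separate molecules on the left. No bond to the chlorine or to fluorine appears among those to be made. The drawn product holds a five-membered ring. It runs C4, C5, C2, N3, N6 and back to C4.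

The step drawn here, read from left to right, is a 1,3-dipolar cycloaddition of a diazo compound to an alkyne.

Against what is each number to be measured? What follows is electronic energy at B3LYP-D3(BJ)/def2-SVP in the gas phase wherever nothing else is named, with each barrier counted from the complex of the two partners. The bond orders are of Wiberg's kind, in the IAO basis. The path has a single stage.

Where does the transition state lie? The transition state lies at 34% of the stretch of the path in which the bonds change. And how far apart are C4 and C5, and N3 and C2, at that saddle point? 34% into the stretch of the path in which the bonds change, the electronic energy at B3LYP-D3(BJ)/def2-SVP in the gas phase stands at 15.2 kcal/mol above the complex of the two partners; C4-C5 is 2.25 Å long (bond order 0.28), N3-C2 is 2.27 Å long (0.28). How much of their change in bond order have the two forming bonds made there? The two forming bonds have made 26% of their change in bond order at the transition state, on average: by that measure (under 40% early, over 60% late) it is early; where it lies on the way, in per cent of the stretch, is another measure. How high is the barrier, asked at two levels of theory? The calculation gives a barrier in electronic energy above the complex of the two partners at B3LYP-D3(BJ)/def2-SVP in the gas phase that comes to 15.2 kcal/mol, beside a barrier in electronic energy above the complex of the two partners at ωB97M-V/def2-TZVP//B3LYP-D3(BJ)/def2-SVP in the gas phase that comes to 17.3 kcal/mol.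

Further along, what has become of the two distances? 74% into the stretch of the path in which the bonds change, the electronic energy at B3LYP-D3(BJ)/def2-SVP in the gas phase stands at 10.8 kcal/mol below the complex of the two partners; C4-C5 is 1.76 Å long (bond order 0.82), N3-C2 is 1.86 Å long (0.78). Trust no single point: what do C4-C5 and N3-C2 show once the stretch in which they change is complete? 100% into that stretch the energy stands at -36.5 kcal/mol; C4-C5 is 1.55 Å long (bond order 0.96), N3-C2 is 1.52 Å long (1.03). At 100% of that stretch the path is not yet at its end: the energy there lies 9.4 kcal/mol above the minimum at the product end of the path. The step carries a reaction energy in electronic energy between the minima at the two ends of the path at B3LYP-D3(BJ)/def2-SVP in the gas phase that comes to -45.9 kcal/mol.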